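I start with the drawing. The hydrogen member is `[CH2:4]=[CH:8][CH:5]=[CH2:6].c1cc(C[CH:3]=[O:2])co1>>c1cc(C[C@@H:3]2[CH2:4][CH:8]=[CH:5][CH2:6][O:2]2)co1`. C3 is the aldehyde carbon, and O2 is its oxygen. C3 also carries a methylene arm that leads to the furan ring. C4 and C6 are the two ends of the diene, and in this member both are plain methylene ends. The methyl member uses `[CH2:6]=[CH:5]/[CH:8]=[CH:4]/C` as its diene. Its one extra group stands on C4. That puts the change directly on an atom that gains a bond.

Now the bonds. Two bonds form: C4-C3 and C6-O2. C3-O2 drops to a single bond. C4-C8 and C5-C6 drop to single bonds, and C8-C5 rises to a double bond. The product `C1=CC[C@@H](Cc2ccoc2)OC1` has a six-membered ring holding one oxygen.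

What would the methyl do? The forecaster reasoned that the diene would donate into the carbonyl. It reasoned that a methyl on a diene end would lift the filled frontier orbital of the diene. The forecaster expected this help to act at the forming carbon-carbon bond. A small penalty should come from the methyl on the carbon that meets C3. The forecaster concluded that the electronic help would outweigh that penalty. The forecaster judged that the methyl member would have the lower barrier by a small gap.

Unless something else is named, an energy here is an electronic energy at ωB97M-V/def2-TZVP on geometries from B3LYP-D3(BJ)/def2-SVP in the gas phase and a barrier is counted from the separated molecules. Each member's transition state is the exo one; the endo paths are not compared here. The blind forecast that the methyl member would have the lower barrier does not hold: the barrier in electronic energy above the separated molecules at ωB97M-V/def2-TZVP//B3LYP-D3(BJ)/def2-SVP in the gas phase for the methyl member, 26.9 kcal/mol, is higher than that for the hydrogen member, 25.4 kcal/mol. The size of the gap comes next. The barrier in electronic energy above the separated molecules at ωB97M-V/def2-TZVP//B3LYP-D3(BJ)/def2-SVP in the gas phase of the methyl member lies 1.5 kcal/mol above that of the hydrogen member. The blind forecast of 1.3 kcal/mol for the gap by which the methyl member would lie below the other, both barriers taken in electronic energy above the separated molecules at ωB97M-V/def2-TZVP//B3LYP-D3(BJ)/def2-SVP in the gas phase, came out 2.8 kcal/mol too large.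

I go to the transition states. The methyl stands on C4. The next bond to ask about is C4-C3. C4-C3 at the transition state of the hydrogen member, 2.04 Å, is shorter than that bond at the transition state of the methyl member, 2.09 Å. Then I take the bond at the other diene end. C6-O2 at the transition state of the methyl member, 1.99 Å, is shorter than that bond at the transition state of the hydrogen member, 2.05 Å.

Now I want to know how far the bonds have come. The bond orders are of Wiberg's kind, in the IAO basis, at B3LYP-D3(BJ)/def2-SVP. The mean share of their change in bond order that the two forming bonds have made at the transition state of the hydrogen member, 42%, and that at the transition state of the methyl member, 43%, are about the same.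

How evenly do the two bonds change? The synchronicity at the transition state of the methyl member, 0.92, is larger than that at the transition state of the hydrogen member, 0.86. Where on the path do the saddle points sit? The transition state is central in both members.

Where does the step end? The reaction energy in electronic energy between the separate, relaxed molecules of the two sides at ωB97M-V/def2-TZVP//B3LYP-D3(BJ)/def2-SVP in the gas phase for the hydrogen member, -27.7 kcal/mol, is lower than that for the methyl member, -26.3 kcal/mol.

I finish with the barriers from the method that made the geometries. The barrier in electronic energy above the separated molecules at B3LYP-D3(BJ)/def2-SVP in the gas phase for the hydrogen member, 20.1 kcal/mol, is lower than that for the methyl member, 21.3 kcal/mol.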